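`C[Si:2](C)(C)[N:4](c1ccccc1)[CH:3]=[O:5]`

Si2-O5 is the bond to be made and Si2-N4 the bond to be broken in `C[Si:2](C)(C)[N:4](c1ccccc1)[CH:3]=[O:5]>>C[Si:2](C)(C)[O:5]/[CH:3]=[N:4]/c1ccccc1`. The step drawn here, read from left to right, is a 1,3-shift of a silyl group from nitrogen to oxygen.

On the left stands a formamide with a fully substituted nitrogen. N4 carries three partners: the trimethylsilyl group through Si2, a phenyl ring and the formyl carbon C3. Si2 bears three methyl groups beside its bond to N4. C3 bears one hydrogen and is double-bonded to O5, the carbonyl oxygen, which has no second partner on this side. The atoms N4, C3 and O5 form the three-atom chain with silicon at its nitrogen end.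

On the right stands a silyl imidate, the trimethylsilyl ester of an imidic acid. O5 now has two partners, Si2 and C3. N4 has two partners as well, C3 and the phenyl ring. N4-C3 rises to a double bond, and C3-O5 drops to a single bond. The new double bond is drawn with O5 and the phenyl ring on opposite sides. No atom carries a formal charge in either molecule.

The two levels differ in how the energy is computed, not in the structures: the geometries are those of B3LYP-D3(BJ)/def2-SVP; all energies are electronic energies in the gas phase; reaction energies are differences between the reactant and the product, each at its lowest located minimum. The reaction energy of this step is 2.6 kcal/mol at B3LYP-D3(BJ)/def2-SVP, 1.0 kcal/mol at B3LYP-D3(BJ)/def2-TZVP, a shift of -1.6 kcal/mol. Within the class, over 198 counted steps, the same change of level shifts the reaction energy by -1.7 kcal/mol in the median, by -2.3 kcal/mol to -1.5 kcal/mol in eight of ten; this step, one of those counted, lies inside that span. With a further step of this class in hand, take 1.7 kcal/mol off the value at B3LYP-D3(BJ)/def2-SVP, and the result estimates that step's reaction energy at B3LYP-D3(BJ)/def2-TZVP, usually to within 0.6 kcal/mol, that span's farthest reach from its median; the margin tells how well the one level can stand in for the other in this class, not how accurate either is. On this step: 2.6 kcal/mol less 1.7 kcal/mol gives 0.9 kcal/mol; at B3LYP-D3(BJ)/def2-TZVP the calculation gives 1.0 kcal/mol, a gap of 0.1 kcal/mol, inside the margin.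

How often such an estimate holds was counted on some computed cases of the class; for further cases it may hold less often.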